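`O=[C:2]=[CH:6]Br.C[CH:1]=[O:8]>>C[C@@H:1]1[C@@H:6](Br)[C:2](=O)[O:8]1`

`O=[C:2]=[CH:6]Br.COC(=O)[CH:1]=[O:8]>>COC(=O)[C@@H:1]1[C@@H:6](Br)[C:2](=O)[O:8]1`

The two reactions drawn here belong to one class: read from left to right, each is a [2+2] cycloaddition of a ketene with a carbonyl compound to a beta-lactone.

The methyl member and the methoxycarbonyl member start from the same ketene, bromoketene, `O=[C:2]=[CH:6]Br`. In it, C6 carries a hydrogen and the bromine and is double-bonded to C2, and C2 is double-bonded to its own oxygen. The partner in each case is an aldehyde, with C1 as the aldehyde carbon and O8 as its oxygen: acetaldehyde in the methyl member, methyl glyoxylate in the methoxycarbonyl member. The bond changes are the same in both. Two bonds form, C6-C1 and C2-O8. C6-C2 drops to a single bond, C1-O8 drops to a single bond, and no atom is lost. The one group that differs sits directly on C1, an atom that gains a bond: a methyl group in one member, a methoxycarbonyl group in the other. The ester group's own carbonyl and its methoxy oxygen form and break nothing. Each product is a beta-lactone, a four-membered ring of C1, C6, C2 and O8, with the bromine on C6, a carbonyl oxygen on C2 and the varied group on C1.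

The kind of energy and the level stay the same throughout: electronic energy, at B3LYP-D3(BJ)/def2-SVP; the zero of both barriers is the separated molecules; no lower barrier is named where the two lie within 1.0 kcal/mol; the geometries come from the gas phase for both media.

The barriers in the gas phase are 13.8 kcal/mol for the methyl member and 12.8 kcal/mol for the methoxycarbonyl member: 1.0 kcal/mol apart, and so too close to call.

The methyl member's barrier stands at 12.3 kcal/mol and the methoxycarbonyl member's at 14.3 kcal/mol in a conductor-like polarizable continuum model of acetonitrile; between the two lies a gap of 2.0 kcal/mol, the methyl member being the lower.

The methyl member's barrier moves by -1.5 kcal/mol from the gas phase to the conductor-like model of acetonitrile, the methoxycarbonyl member's by +1.5 kcal/mol; the methoxycarbonyl member's barrier less the methyl member's makes a gap of -1.0 kcal/mol before the change and of +2.0 kcal/mol after, a move of 3.0 kcal/mol.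

With 455 pairs of 355 reactions of this class counted, a single barrier moves by a median of 0.9 kcal/mol, the gap of a pair by a median of 0.7 kcal/mol, signs left aside; eight of ten gaps keep within 1.5 kcal/mol; 332 of the pairs have a gap that is called in the gas phase: in the conductor-like model of acetonitrile the order is kept in 306 of these, turned round in 5 and too close to call in 21; this pair is among those counted.

As for a further pair of this class, the estimate of the gap in the conductor-like model of acetonitrile is the gap in the gas phase, to within 1.5 kcal/mol in eight cases of ten; the barriers themselves move somewhat further: 0.9 kcal/mol in the median against 0.7 kcal/mol, less than twice as far; none of these numbers says how accurate the continuum model is.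

Here the gap moves by 3.0 kcal/mol and so lies beyond the 1.5 kcal/mol that eight of ten keep; and an order that cannot be called in the gas phase is called in the conductor-like model of acetonitrile: the lower barrier is the methyl member's.

How often such an estimate holds was counted on some computed cases of the class; for further cases it may hold less often.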